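Start with the groups on the reacting atoms in `O=C1CC[N+:9](=[CH2:3])[N-:8]1.CCC(=O)/[CH:4]=[CH:5]\C>>CCC(=O)[C@H:4]1[N:8]2C(=O)CC[N:9]2[CH2:3][C@H:5]1C`. C3 is a methylene end, joined by a double bond to the positively charged N9. N8, bonded to N9, bears the negative charge and the ring carbonyl group. On the alkene, C4 bears the propanoyl group and C5 bears a methyl group.

As drawn, from left to right, this step is a 1,3-dipolar cycloaddition of an azomethine imine to an alkene.

Partner A is `[CH2:3]=[N+:9]1CCC(=O)[N-:8]1`, which bears C3, N8 and N9, and partner B is `C/[CH:5]=[CH:4]\C(=O)CC`, which bears C4 and C5.

Which bonds have to change? Two bonds form, C3-C5 and N8-C4. C3-N9 drops to a single bond, and C5-C4 drops to a single bond. The product holds two five-membered rings.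

How far should each new bond have come at the transition state? Charges are IAO charges and bond orders are Wiberg bond orders in the IAO basis, at B3LYP-D3(BJ)/def2-SVP. From the structures one would expect C3-C5 to be further along than N8-C4. The forecaster reasoned that the iminium carbon C3 was the most reactive site of the dipole. It reasoned too, mistakenly, that carbon-carbon forming distances were shorter than carbon-nitrogen ones at a comparable degree of bonding, when it is the carbon-nitrogen ones that are shorter. On the forecaster's reasoning, N8-C4 should stay clearly the longer of the two.

How high should the climb be? The forecaster pictured a dipole stabilised by its ring amide. It judged the alkene a modest partner. The cost of bringing two molecules together should come on top of the electronic barrier.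

Now the geometry. The saddle point shows lengths of 2.04 Å for C3-C5 and 2.40 Å for N8-C4 at the transition state. The forecast of 2.18 Å for C3-C5 turned out 0.14 Å too long, which counts as a hit. The forecast of 2.40 Å for N8-C4 turned out exactly right, which counts as a hit. For comparison, the path ends with C3-C5 at 1.54 Å at the product end of the path and N8-C4 at 1.45 Å.

How far has each bond come? The calculation assigns a bond order of 0.46 for C3-C5 at the transition state and a bond order of 0.23 for N8-C4. On the side of the old double bonds, the same structure has a bond order of 1.32 for C3-N9 and a bond order of 1.43 for C5-C4. C3-C5 has covered 47% of the way to its product bond order, and N8-C4 has covered 24% of the way to its product bond order. On average the two forming bonds stand at 35% of their change in bond order, and the saddle point is early.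

What of the sequence? Along the path C3-C5 changes before N8-C4, and the path has a single stage. The blind forecast that C3-C5 would be further along than N8-C4 at the transition state holds: at the transition state, C3-C5 is further along than N8-C4.

Which way does charge move between the partners? Partner A has given up 0.04 e of charge at the transition state, and partner B has taken up 0.04 e of charge at the transition state.

Here the level is ωB97M-V/def2-TZVP//B3LYP-D3(BJ)/def2-SVP in the gas phase, energies are told in free energy (harmonic, 1 atm) and a barrier is measured from the separated molecules, save where something else is named. What does it cost to bend each partner into shape? The electronic distortion energy of partner A at B3LYP-D3(BJ)/def2-SVP in the gas phase, 13.6 kcal/mol, is larger than that of partner B, 10.8 kcal/mol. Set against these costs stands an electronic interaction energy of -24.1 kcal/mol between the two distorted partners at the transition state at B3LYP-D3(BJ)/def2-SVP in the gas phase.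

How high is the climb in the end? The calculation gives a 22.1 kcal/mol barrier at ωB97M-V/def2-TZVP//B3LYP-D3(BJ)/def2-SVP in the gas phase, in free energy (harmonic, 1 atm), above the separated molecules. The blind forecast of 28.0 kcal/mol for the barrier in free energy (harmonic, 1 atm) above the separated molecules at ωB97M-V/def2-TZVP//B3LYP-D3(BJ)/def2-SVP in the gas phase turned out 5.9 kcal/mol too high.

Where does the step finish? It ends with a reaction energy of -26.3 kcal/mol at ωB97M-V/def2-TZVP//B3LYP-D3(BJ)/def2-SVP in the gas phase, in free energy (harmonic, 1 atm), between the separate, relaxed molecules of the two sides. The transition state computed for this step is the exo one; the endo one lies lower in energy.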